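Start with what hangs on the atoms that react. The alkene `COC(=O)O[C:4]1=[CH:7]CCCC1` is a six-membered carbon ring with one double bond. That double bond joins C4 and C7. C4 carries the oxygen of a methyl carbonate group and a ring methylene; C7 carries one hydrogen and a ring methylene. So the two ends of the double bond differ. The azide `C[N:1]=[N+:9]=[N-:2]` has a methyl group on N1, a formal positive charge on the middle nitrogen N9 and a formal negative charge on the end nitrogen N2. N2 carries no other group, so the two ends of the azide differ as well.

With labels on the reacting atoms, the step is drawn as `C[N:1]=[N+:9]=[N-:2].COC(=O)O[C:4]1=[CH:7]CCCC1>>COC(=O)O[C@:4]12CCCC[C@H:7]1[N:2]=[N:9][N:1]2C`. The step drawn here, read from left to right, is a 1,3-dipolar cycloaddition of an azide to an alkene.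

On the drawing, N1 goes onto C4, the carbon with the carbonate oxygen, and N2 goes onto C7, the carbon with the hydrogen. Two bonds form: N1-C4 and N2-C7. C4-C7 drops to a single bond, and N1-N9 drops to a single bond. The methyl group stays on its nitrogen and the carbonate group stays on its carbon, so the product keeps both. The product has a new five-membered ring of three nitrogens and two carbons, fused onto the six-membered ring. In it C4 is bonded to an oxygen, a nitrogen and two carbons, and C7 to a nitrogen, two carbons and a hydrogen.

What the drawing leaves open is how the energy runs along the way. The path has a single stage. The setting, unless another is named: electronic energy, B3LYP-D3(BJ)/def2-SVP, the gas phase, with a barrier measured from the complex of the two partners. Bond orders are Wiberg bond orders in the IAO basis.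

Where does the transition state lie? The transition state lies at 41% of the stretch of the path in which the bonds change. At that spot the atoms to watch are N1 with C4 and N2 with C7: the point at 41% of the stretch of the path in which the bonds change has an electronic energy at B3LYP-D3(BJ)/def2-SVP in the gas phase of 22.2 kcal/mol above the complex of the two partners, with 2.17 Å for N1-C4 (bond order 0.30), 2.10 Å for N2-C7 (0.39).

How far have the bond changes come there? Judged by how far the bond changes have come at the transition state, 35% on average (under 40% early, over 60% late), the transition state is early; the per cent of the stretch says where it lies on the way, which is another measure.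

How high is that climb for someone planning the reaction? The calculation gives a 22.2 kcal/mol barrier at B3LYP-D3(BJ)/def2-SVP in the gas phase, in electronic energy, above the complex of the two partners. Beside it stands a 27.0 kcal/mol barrier at ωB97M-V/def2-TZVP//B3LYP-D3(BJ)/def2-SVP in the gas phase, in electronic energy, above the complex of the two partners.

Back on the path, look once more at N1-C4 and N2-C7, the two new bonds: the point at 96% of the stretch of the path in which the bonds change has an electronic energy at B3LYP-D3(BJ)/def2-SVP in the gas phase of 11.3 kcal/mol below the complex of the two partners, with 1.60 Å for N1-C4 (bond order 0.90), 1.54 Å for N2-C7 (0.95). From the point at 96% of that stretch the energy has 11.6 kcal/mol yet to fall to the minimum at the product end of the path. The step comes out with a reaction energy of -22.9 kcal/mol at B3LYP-D3(BJ)/def2-SVP in the gas phase, in electronic energy, between the minima at the two ends of the path.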